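How high is the barrier in `Clc1ccc([N:2]=[N+:7]=[N-:3])cc1.C[C:5]#[C:6]C=O>>C[c:5]1[n:3][n:7][n:2](-c2ccc(Cl)cc2)[c:6]1C=O`, and what does its transition state look like?

The first thought of a forecaster seeing these structures would be a single step in which the aryl azide adds across the triple bond. Before we follow that thought, let us read the drawing together.

As drawn, from left to right, this step is a 1,3-dipolar cycloaddition of an azide to an alkyne.

Partner A is `[N-:3]=[N+:7]=[N:2]c1ccc(Cl)cc1`, which bears N2, N3 and N7, and partner B is `C[C:5]#[C:6]C=O`, which bears C5 and C6. The three nitrogens of partner A are drawn in a row, with N2 bonded to the chlorophenyl ring, N7 in the middle and N3 at the free end. The triple bond of partner B lies between C5 and C6, where C5 carries the methyl group and C6 carries the aldehyde group. Two bonds form, N2-C6 and N3-C5. The product as drawn has a five-membered ring.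

Now the reasoning from the structures alone. The forecaster reasoned that the azide would have to bend and that the alkyne would have to lose linearity before the new bonds were well developed. It thought the aldehyde group should pull the barrier down by improving the orbital match with the azide. The chlorine-bearing ring should lower the barrier slightly as well. The forecaster expected a barrier in the range of an activated but uncatalysed addition.

For the lengths, the forecaster judged the pairing of N2 with the aldehyde-bearing C6 to be the dominant interaction. It expected N2-C6 to be the shorter of the two new bonds at the transition state, and it thought the methyl group on C5 would push N3-C5 out. The forecaster expected a central transition state, since bond formation should be partial and both partners should have changed shape about midway.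

Let us leave the forecast there and walk through the calculation, beginning with the geometry and keeping the barrier for the end. The saddle point on this path has a single imaginary frequency of 391i cm-1. The optimised structure places N2-C6 at 2.25 Å at the transition state, and the forecast of 2.18 Å for N2-C6 was 0.07 Å too short, which counts as a hit. The other new bond stands with N3-C5 at 2.10 Å. The forecast of 2.32 Å for N3-C5 was 0.22 Å too long. Set side by side, N3-C5 at the transition state, 2.10 Å, is shorter than N2-C6, 2.25 Å. The forecast that N2-C6 would be the shorter of the two does not hold. At the far end of the path the ring bonds are N2-C6 at 1.38 Å at the product end of the path and N3-C5 at 1.36 Å.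

Look next at the motion that crosses the saddle point. N2-C6 makes up 27% of the stretching of the two forming bonds in the imaginary mode, and N3-C5 makes up 73% of the stretching of the two forming bonds in the imaginary mode.

Now a note on two measures we need: the bond orders are of Wiberg's kind, in the IAO basis and the charges are IAO charges, at B3LYP-D3(BJ)/def2-SVP. With those measures in hand, how far have the bonds come? The saddle point has a bond order of 0.25 for N2-C6 at the transition state and a bond order of 0.32 for N3-C5. Inside the partners, the same structure carries a bond order of 2.09 for N7-N3 and a bond order of 2.36 for C6-C5. N2-C6 has made 21% of its change in bond order, and N3-C5 has made 24% of its change in bond order. On average the two forming bonds stand at 22% of their change in bond order. The blind forecast that the transition state would be central does not hold: this is an early transition state. Comparing the two new bonds once more, at the transition state, N3-C5 and N2-C6 are about equally far along. Along the path the bonds change in one stage. Between the two molecules, the calculation places a net charge of 0.00 e on partner A at the transition state and a net charge of 0.00 e on partner B at the transition state.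

That brings us to the energies, and one convention covers them. Unless something else is named, barriers are counted from the complex of the two partners and given in electronic energy, in the gas phase, at M06-2X/def2-TZVP//B3LYP-D3(BJ)/def2-SVP. For the cost of changing shape, the electronic distortion energy of partner A at B3LYP-D3(BJ)/def2-SVP in the gas phase, 17.9 kcal/mol, is larger than that of partner B, 11.0 kcal/mol. Against that cost stands an electronic interaction energy of -16.9 kcal/mol between the two distorted partners at the transition state at B3LYP-D3(BJ)/def2-SVP in the gas phase. Among the frontier orbitals, the gap from the HOMO of partner A to the LUMO of partner B at B3LYP-D3(BJ)/def2-SVP, 4.6 eV, is smaller than the gap from the HOMO of partner B to the LUMO of partner A at B3LYP-D3(BJ)/def2-SVP, 6.0 eV. For the whole step, the computed profile has a reaction energy of -63.6 kcal/mol in electronic energy between the minima at the two ends of the path at M06-2X/def2-TZVP//B3LYP-D3(BJ)/def2-SVP in the gas phase.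

Now the barrier itself, which you asked about at the start. Level after level on the same structures (the saddle point and the minima on both sides, from B3LYP-D3(BJ)/def2-SVP), the barrier in electronic energy above the complex of the two partners in the gas phase reads 19.1 kcal/mol at B3LYP-D3(BJ)/def2-SVP, 21.4 kcal/mol at B3LYP-D3(BJ)/def2-TZVP, 20.4 kcal/mol at PBE0-D3(BJ)/def2-TZVP, 24.2 kcal/mol at ωB97X-D/6-311+G(d,p) and 25.3 kcal/mol at M06-2X/def2-TZVP. The blind forecast of 19.5 kcal/mol for the barrier in electronic energy above the complex of the two partners at M06-2X/def2-TZVP//B3LYP-D3(BJ)/def2-SVP in the gas phase was 5.8 kcal/mol too low.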